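Let us put the step on the board: `CC(=O)/[CH:3]=[CH:7]/[CH:1]=[CH2:8].CCOC[CH:4]=[O:9]>>CCOC[C@@H:4]1[C@@H:3](C(C)=O)[CH:7]=[CH:1][CH2:8][O:9]1`. We begin with what sits where. C3 carries the non-reacting carbonyl group and is joined to C7. C8, at the other end of that chain, is a methylene end. In the second molecule, C4 is the aldehyde carbon, with an ethoxymethyl group on it, and O9 is the aldehyde oxygen.

Two bonds form: C3-C4 and C8-O9. C4-O9 drops to a single bond, C3-C7 drops to a single bond, C1-C8 drops to a single bond, and C7-C1 rises to a double bond. The product as drawn has a six-membered ring of C3, C4, O9, C8, C1 and C7. The step drawn here, read from left to right, is a hetero-Diels-Alder reaction of a diene with a heterodienophile.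

The saddle point and the minima on both sides are optimised at B3LYP-D3(BJ)/def2-SVP, and each other level here is a single point on those geometries. At the saddle point the reacting atoms form a ring of six atoms, and the shape is exo, with the carbonyl group on C3 s-cis to the reacting C3-C7 double bond.

What does each change of level do to the barrier of this one saddle point? In which direction, and by how much? What barrier stands at each level?

Our convention for the board: unless something else is named, an energy here is an electronic energy at B3LYP-D3(BJ)/def2-SVP in the gas phase and a barrier is counted from the separated molecules.

We take the shifts before the barriers. We begin with the level that carries the same basis set as the geometry's own level: set against B3LYP-D3(BJ)/def2-SVP, B3LYP/def2-SVP//B3LYP-D3(BJ)/def2-SVP raises the barrier, counted from the separated molecules, by 11.7 kcal/mol; both barriers are in electronic energy in the gas phase. Then comes the first of the two remaining levels, which share a functional: set against B3LYP-D3(BJ)/def2-SVP, ωB97X-D/6-311+G(d,p)//B3LYP-D3(BJ)/def2-SVP raises the barrier, counted from the separated molecules, by 7.8 kcal/mol; both barriers are in electronic energy in the gas phase. And the second of them: set against B3LYP-D3(BJ)/def2-SVP, ωB97X-D/def2-TZVP//B3LYP-D3(BJ)/def2-SVP raises the barrier, counted from the separated molecules, by 9.4 kcal/mol; both barriers are in electronic energy in the gas phase.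

Now the barriers themselves, in the same order of levels. Our starting point is a barrier that comes to 16.7 kcal/mol above the separated molecules, in electronic energy at B3LYP-D3(BJ)/def2-SVP in the gas phase. The calculation then has a barrier that comes to 28.4 kcal/mol above the separated molecules, in electronic energy at B3LYP/def2-SVP//B3LYP-D3(BJ)/def2-SVP in the gas phase. Next on the board we write a barrier that comes to 24.5 kcal/mol above the separated molecules, in electronic energy at ωB97X-D/6-311+G(d,p)//B3LYP-D3(BJ)/def2-SVP in the gas phase. The last entry in this column is a barrier that comes to 26.1 kcal/mol above the separated molecules, in electronic energy at ωB97X-D/def2-TZVP//B3LYP-D3(BJ)/def2-SVP in the gas phase.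

What about the two ends of the path? We start a new column, in the same order, with a reaction energy of -26.7 kcal/mol between the separate, relaxed molecules of the two sides, in electronic energy at B3LYP-D3(BJ)/def2-SVP in the gas phase. Beneath it stands a reaction energy of -16.3 kcal/mol between the separate, relaxed molecules of the two sides, in electronic energy at B3LYP/def2-SVP//B3LYP-D3(BJ)/def2-SVP in the gas phase. The next line holds a reaction energy of -26.1 kcal/mol between the separate, relaxed molecules of the two sides, in electronic energy at ωB97X-D/6-311+G(d,p)//B3LYP-D3(BJ)/def2-SVP in the gas phase. The column closes with a reaction energy of -24.9 kcal/mol between the separate, relaxed molecules of the two sides, in electronic energy at ωB97X-D/def2-TZVP//B3LYP-D3(BJ)/def2-SVP in the gas phase.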